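The bonds to make in `[CH:1]#[N+:2][CH2-:3].O=C(c1ccco1)[CH:5]=[CH2:9]>>O=C(c1ccco1)[C@@H:5]1[CH:1]=[N:2][CH2:3][CH2:9]1` are C1-C5 and C3-C9, and no bond breaks as drawn. As drawn, from left to right, this step is a 1,3-dipolar cycloaddition of a nitrile ylide to an alkene. On the left stands a three-atom chain, `[CH:1]#[N+:2][CH2-:3]`. C1 carries one hydrogen and a triple bond to N2, N2 bears the positive formal charge, and C3, a methylene end, bears the negative one. Its partner, `[CH2:9]=[CH:5]C(=O)c1ccco1`, is a ketone with two different groups on the carbonyl carbon: a furan ring, joined through the ring carbon next to the ring oxygen, and a vinyl group. In that vinyl group C5 is the inner carbon, bonded to the carbonyl carbon and carrying one hydrogen, and C9 is the terminal methylene. On the right stands one molecule, `O=C(c1ccco1)[C@@H:5]1[CH:1]=[N:2][CH2:3][CH2:9]1`, with no formal charge. Its five-membered ring runs through C5, C1, N2, C3 and C9. C5-C9 drops to a single bond. C1 is joined to N2 by a double bond in the product. C5 is a stereocentre there, bearing one hydrogen, the carbonyl group, C1 and C9. C3 and C9 are ring methylene groups. Both levels are run on one set of geometries, from B3LYP-D3(BJ)/def2-SVP; reaction energies are differences between the separate, relaxed molecules of the two sides; electronic energies in the gas phase are used throughout. This step's reaction energy is -63.7 kcal/mol at B3LYP/def2-SVP and -69.8 kcal/mol at B3LYP-D3(BJ)/def2-SVP: a shift of -6.1 kcal/mol. Within the class, over 262 counted steps, the shift has its median at -7.4 kcal/mol; -9.0 kcal/mol to -6.1 kcal/mol holds eight of ten; this step, one of those counted, lies at the upper end of that span. As to a further step of the class, take 7.4 kcal/mol off its reaction energy at B3LYP/def2-SVP to estimate the one at B3LYP-D3(BJ)/def2-SVP, usually to within 1.6 kcal/mol, that span's farthest reach from its median; the margin tells how well the one level can stand in for the other in this class, not how accurate either is. On this step: -63.7 kcal/mol less 7.4 kcal/mol gives -71.1 kcal/mol; at B3LYP-D3(BJ)/def2-SVP the calculation gives -69.8 kcal/mol; the two values lie 1.3 kcal/mol apart, inside the margin.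

How often such an estimate holds was counted on some computed cases of the class; for further cases it may hold less often.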